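Student: When people quote "the barrier" for a step like this one, which number do they mean?

Tutor: Start with the bonds in `C[C:5](C)=[CH:9][N+](=O)[O-].Fc1c(F)c(F)c([C:3](=[O:4])[O:2][OH:8])c(F)c1F>>C[C:5]1(C)[C@@H:9]([N+](=O)[O-])[O:8]1.Fc1c(F)c(F)c([C:3]([OH:4])=[O:2])c(F)c1F`. C5-O8 forms and C9-O8 forms, so O8 ends up bonded to both C5 and C9. H8-O4 forms as well, while O8-H8 breaks and O8-O2 breaks. C5-C9 drops to a single bond. In the peracid, O2-C3 rises to a double bond and C3-O4 drops to a single bond. C5 carries two methyl groups, C9 carries the nitro group, and the aromatic ring of the peracid carries five fluorine atoms. As drawn, from left to right, this step is an epoxidation of an alkene by a peracid (the Prilezhaev reaction).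

Now to your question. One saddle point lies between these two ends, and its height can be quoted in several ways. Which kind of energy do we use? From which starting point do we count? We can take those two questions in turn.

As our reference, the level here is ωB97M-V/def2-TZVP//B3LYP-D3(BJ)/def2-SVP in the gas phase and the kind of energy electronic energy, save where another is named; a barrier is measured from the separated molecules. The saddle point then stands at a barrier of 24.9 kcal/mol at ωB97M-V/def2-TZVP//B3LYP-D3(BJ)/def2-SVP in the gas phase, in electronic energy, above the separated molecules.

Now go through the kinds of energy, keeping the count at the same zero. The zero-point correction comes next, and the step has a barrier of 24.3 kcal/mol at ωB97M-V/def2-TZVP//B3LYP-D3(BJ)/def2-SVP in the gas phase, in electronic energy with zero-point energy, above the separated molecules. Enthalpy follows, with a barrier of 24.5 kcal/mol at ωB97M-V/def2-TZVP//B3LYP-D3(BJ)/def2-SVP in the gas phase, in enthalpy, above the separated molecules.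

The next quantity is the one that enters a rate expression: the difference in thermodynamic potential, at constant temperature and pressure, between the transition state and whatever it is counted from. For this kind of energy the calculation reports a barrier of 35.9 kcal/mol at ωB97M-V/def2-TZVP//B3LYP-D3(BJ)/def2-SVP in the gas phase, in free energy (harmonic, 1 atm), above the separated molecules. The treatment after Grimme yields a barrier of 37.7 kcal/mol at ωB97M-V/def2-TZVP//B3LYP-D3(BJ)/def2-SVP in the gas phase, in free energy (low modes after Grimme, 1 atm), above the separated molecules. The standard state is the remaining choice. The harmonic treatment now yields a barrier of 34.0 kcal/mol at ωB97M-V/def2-TZVP//B3LYP-D3(BJ)/def2-SVP in the gas phase, in free energy (harmonic, 1 M), above the separated molecules. The treatment after Grimme yields a barrier of 35.8 kcal/mol at ωB97M-V/def2-TZVP//B3LYP-D3(BJ)/def2-SVP in the gas phase, in free energy (low modes after Grimme, 1 M), above the separated molecules.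

Every number so far starts from the separated molecules. The two partners also form a complex, and that complex is a second place to start the count. Measured from it, the climb is a barrier of 30.9 kcal/mol at ωB97M-V/def2-TZVP//B3LYP-D3(BJ)/def2-SVP in the gas phase, in electronic energy, above the complex of the two partners. The same complex gives a barrier of 30.8 kcal/mol at ωB97M-V/def2-TZVP//B3LYP-D3(BJ)/def2-SVP in the gas phase, in free energy (harmonic, 1 atm), above the complex of the two partners.

How far apart do the two zeros lie? That comparison has a number of its own. Counted from the complex of the two partners the barrier in electronic energy at B3LYP-D3(BJ)/def2-SVP in the gas phase is 10.1 kcal/mol higher than counted from the separated molecules. One caution: in a basis of this size each partner borrows the other's basis functions once the two are close, which lowers the complex and the transition state by a few kcal/mol against the separated molecules (basis-set superposition).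

Where does the step lead once the saddle point is passed? The step shows a -54.7 kcal/mol reaction energy at B3LYP-D3(BJ)/def2-SVP in the gas phase, in electronic energy, between the minima at the two ends of the path. The same step shows a -57.9 kcal/mol reaction energy at ωB97M-V/def2-TZVP//B3LYP-D3(BJ)/def2-SVP in the gas phase, in electronic energy, between the minima at the two ends of the path.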